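A: The step comes first: `COC[C:1]1=[CH:5][CH2:2][S:7](=O)(=O)[CH2:10][CH:8]=[CH:6]1>>COC/[C:1]([CH:5]=[CH2:2])=[CH:6]/[CH:8]=[CH2:10].O=[S:7]=O`. The forecaster thought of the ring losing its sulfur with both oxygens and of a conjugated chain left behind.

B: What is the step called?

A: As drawn, from left to right, this step is a cheletropic loss of sulfur dioxide from a 2,7-dihydrothiepine 1,1-dioxide to a hexa-1,3,5-triene whose middle double bond is cis along the chain.

B: Read me the structures.

A: The ring of the reactant has seven atoms. S7 sits between C2 and C10 and carries two oxygens. C1 bears the methoxymethyl group and is joined to C5 and C6. As drawn, C2-S7 and C10-S7 break. C2-C5 rises to a double bond and C5-C1 drops to a single bond. On the far side, C8-C10 rises to a double bond and C6-C8 drops to a single bond. C1-C6 rises to a double bond in the middle of the chain.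

B: What was the thinking on the barrier?

A: The forecaster reasoned that the loss of a stable small molecule and the gain of conjugation would favour the step. It thought the barrier would depend mainly on how far the two carbon-sulfur bonds had to stretch before allylic delocalization on each side could compensate. From this it guessed a figure for the height.

B: And the two bonds?

A: The forecaster reasoned that C1 was conjugated with C5 and hence with the breaking C2-S7 bond. It expected the group on C1 to ease electron deficiency in that allylic half slightly. C2-S7 should therefore end up a little longer than C10-S7 at the transition state. Both partial bonds should lie well beyond a normal carbon-sulfur bond yet remain unbroken, and that should place the transition state centrally on the path.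

B: Now the calculation. What kind of saddle point is there?

A: It carries a single imaginary frequency of 258i cm-1, and the path runs in one stage.

B: Take C2-S7.

A: The reactant starts with C2-S7 measuring 1.85 Å at the reactant end of the path. The optimised saddle point has C2-S7 measuring 2.50 Å at the transition state. The forecast of 2.45 Å for C2-S7 was 0.05 Å too short, which counts as a hit.

B: And its partner?

A: The reactant starts with C10-S7 measuring 1.85 Å at the reactant end of the path, and the saddle point has C10-S7 measuring 2.26 Å at the transition state. The forecast of 2.35 Å for C10-S7 was 0.09 Å too long, which counts as a hit. Side by side, C10-S7 at the transition state, 2.26 Å, is shorter than C2-S7, 2.50 Å.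

B: What about the look of the transition state?

A: Charges are IAO charges and bond orders are Wiberg bond orders in the IAO basis, at B3LYP-D3(BJ)/def2-SVP. The calculation shows a C2-S7 bond order of 0.20 at the transition state and a C10-S7 bond order of 0.33. Along the chain stand a C2-C5 bond order of 1.59, a C1-C6 bond order of 1.47 and a C8-C10 bond order of 1.45. The two bonds drawn double in the ring show a C5-C1 bond order of 1.28 and a C6-C8 bond order of 1.36.

B: And sulfur?

A: The reactant has S7 with a charge of 1.91 e at the reactant end of the path, and the saddle point has S7 with a charge of 1.47 e at the transition state.

B: What does the motion across the saddle look like?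

A: C2-S7 makes up 37% of the stretching of the two breaking bonds in the imaginary mode, and C10-S7 makes up 63% of the stretching of the two breaking bonds in the imaginary mode.

B: How far along are the breaking bonds?

A: C2-S7 stands at 72% of its change in bond order at the transition state, and C10-S7 stands at 58% of its change in bond order. The two breaking bonds have made 65% of their change in bond order on average. The blind forecast that the transition state would be central does not hold: this is a late transition state.

B: That leaves the energies.

A: The level is B3LYP-D3(BJ)/def2-TZVP//B3LYP-D3(BJ)/def2-SVP in the gas phase and the energies are given in electronic energy, unless something else is named; a barrier is counted from the reactant at its lowest located minimum. For the whole step, the calculation gives a 16.5 kcal/mol reaction energy in electronic energy between the separate, relaxed molecules of the two sides at B3LYP-D3(BJ)/def2-TZVP//B3LYP-D3(BJ)/def2-SVP in the gas phase.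

B: And the climb, method by method?

A: The barrier in electronic energy above the reactant at its lowest located minimum in the gas phase, always with the saddle point and the minima on both sides as optimised at B3LYP-D3(BJ)/def2-SVP, comes to 21.2 kcal/mol at B3LYP-D3(BJ)/def2-SVP, 23.4 kcal/mol at B3LYP-D3(BJ)/6-31G(d), 33.1 kcal/mol at M06-2X/6-31G(d), 38.2 kcal/mol at ωB97M-V/def2-TZVP and 26.2 kcal/mol at B3LYP-D3(BJ)/def2-TZVP. The blind forecast of 30.0 kcal/mol for the barrier in electronic energy above the reactant at its lowest located minimum at B3LYP-D3(BJ)/def2-TZVP//B3LYP-D3(BJ)/def2-SVP in the gas phase was 3.8 kcal/mol too high.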